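`COc1ccc([C:2]#[N+:6][CH2-:3])cc1.C[CH:7]=[CH2:8]`

Take C2-C7 and C3-C8, the two bonds to be made, and C7-C8, the double bond to be given up: where do they lie in `COc1ccc([C:2]#[N+:6][CH2-:3])cc1.C[CH:7]=[CH2:8]>>COc1ccc([C:2]2=[N:6][CH2:3][CH2:8][C@@H:7]2C)cc1`? As drawn, from left to right, this step is a 1,3-dipolar cycloaddition of a nitrile ylide to an alkene. Take the two molecules in turn. What is the first molecule? The nitrile ylide `COc1ccc([C:2]#[N+:6][CH2-:3])cc1` holds a chain of three reacting atoms: C2, N6 and C3. C2 carries a benzene ring with a methoxy group in the para position, and it is drawn with a triple bond to N6. N6 bears the formal plus charge. C3 stands at the end of the chain: a methylene carbon with two hydrogens and the formal minus charge. And the second molecule? It is propene, `C[CH:7]=[CH2:8]`. Its double bond is C7-C8: C7 carries the methyl group and one hydrogen, and C8 is the terminal methylene carbon with two hydrogens. Which end goes where? As drawn, C7 joins C2, the carbon with the benzene ring, and C8 joins C3, the carbon with the formal minus charge. C2-C7 forms, C3-C8 forms, and C7-C8 drops to a single bond. The product, `COc1ccc([C:2]2=[N:6][CH2:3][CH2:8][C@@H:7]2C)cc1`, has a new five-membered ring made of C2, N6, C3, C8 and C7, and it carries no formal charges. In it, C2 bears the benzene ring and a double bond to N6, C3 and C8 are methylene carbons bonded to each other, and C7 is a stereocentre with the methyl group and one hydrogen. Gas phase, electronic energies, barriers from the separated molecules; the geometries come from B3LYP-D3(BJ)/def2-SVP. From B3LYP-D3(BJ)/def2-SVP to B3LYP-D3(BJ)/def2-TZVP this step's barrier goes from 4.3 kcal/mol to 5.9 kcal/mol: by +1.6 kcal/mol. Eight of ten of the 104 steps of its class computed alike show a move between +1.4 kcal/mol and +2.2 kcal/mol, with a median of +1.8 kcal/mol: this step lies inside that span. What to allow for on a next step of this class computed alike: 0.4 kcal/mol around the barrier at B3LYP-D3(BJ)/def2-SVP with the class's median added, as in eight of ten or more of these steps. For this step too the sum came within the allowance: 6.1 kcal/mol, 0.2 kcal/mol from its barrier at B3LYP-D3(BJ)/def2-TZVP; taken as it is, the barrier at B3LYP-D3(BJ)/def2-SVP misses that at B3LYP-D3(BJ)/def2-TZVP by 1.6 kcal/mol; this step is one of the 104 steps counted.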